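The first thought on seeing `C[S:2]Cc1cc(F)cc(F)c1.N#C[CH2:9][Br:7]>>C[S@@+:2](Cc1cc(F)cc(F)c1)[CH2:9]C#N.[Br-:7]` goes to the sulfur. The forecaster reasoned that this sulfur would be a soft and moderately good nucleophile. It thought the two ring fluorines would draw electron density away through the benzylic carbon and lower that nucleophilicity somewhat. The benzyl group should also raise the barrier somewhat by its size around sulfur. The forecaster expected the cyano group beside C9 to activate that carbon and to stabilize the transition state by conjugation. Bromide should leave well, and the polar medium should stabilize the polarized transition state. Bringing two molecules together should cost entropy in a free-energy count. From all these points the forecaster guessed a single figure for the barrier. For the geometry the forecaster assumed a roughly synchronous transition state. It reasoned that C9-Br7 would be stretched and that S2-C9 would still be longer than its final value, and it guessed a figure for each. The forecaster judged that the transition state would be central because the leaving group should be good and the medium should stabilize the charge separation of the product.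

As drawn, from left to right, this step is a bimolecular alkylation of a sulfide by an alkyl halide to a sulfonium salt. Partner A is `C[S:2]Cc1cc(F)cc(F)c1`, which bears S2, and partner B is `N#C[CH2:9][Br:7]`, which bears Br7 and C9. Read off the drawing, S2 carries a methyl group and a methylene that leads to the ring with two fluorines. C9 carries the cyano group and Br7. The S2-C9 bond forms and the C9-Br7 bond breaks.

What has to be known at the outset is a scale for each of these bonds. For the breaking bond the calculation has C9-Br7 measuring 1.98 Å at the reactant end of the path. The optimised saddle point has C9-Br7 measuring 2.52 Å at the transition state. The forecast of 2.45 Å for C9-Br7 was 0.07 Å too short, which counts as a hit. For the forming bond the scale comes from S2-C9 measuring 1.83 Å at the product end of the path. The saddle point itself shows S2-C9 measuring 2.45 Å at the transition state. The forecast of 2.45 Å for S2-C9 was exactly right, which counts as a hit.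

How straight is the line through the three reacting atoms? The same structure has an angle S2-C9-Br7 of 171° at the transition state. And does the path pause anywhere between the two ends? Along the path the bonds change in one stage.

Two lengths are one measure of position, and a sceptic asks for a second. Charges are IAO charges and bond orders are Wiberg bond orders in the IAO basis, at B3LYP-D3(BJ)/ma-def2-SVP (with p functions on hydrogen). The saddle point carries an S2-C9 bond order of 0.40 at the transition state and a C9-Br7 bond order of 0.43. Set against the two ends of the path, S2-C9 stands at 41% of its change in bond order, and C9-Br7 stands at 56% of its change in bond order. On average the two forming and breaking bonds stand at 49% of their change in bond order. The blind forecast that the transition state would be central holds: the saddle point is central.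

Where has the charge gone by that point? The sulfur comes up for inspection with S2 with a charge of 0.06 e at the reactant end of the path and S2 with a charge of 0.35 e at the transition state. The bromine shows Br7 with a charge of -0.04 e at the reactant end of the path and Br7 with a charge of -0.55 e at the transition state. The carbon between them has C9 with a charge of -0.30 e at the reactant end of the path and C9 with a charge of -0.22 e at the transition state. Counted by molecule, partner A has given up 0.43 e of charge at the transition state, and partner B has taken up 0.43 e of charge at the transition state.

Which pair of frontier orbitals is the one to look at? Partner A brings the HOMO of partner A at -6.4 eV at B3LYP-D3(BJ)/ma-def2-SVP (with p functions on hydrogen). Partner B brings the LUMO of partner B at -1.8 eV at B3LYP-D3(BJ)/ma-def2-SVP (with p functions on hydrogen). The gap from the HOMO of partner A to the LUMO of partner B at B3LYP-D3(BJ)/ma-def2-SVP (with p functions on hydrogen), 4.6 eV, is smaller than the gap from the HOMO of partner B to the LUMO of partner A at B3LYP-D3(BJ)/ma-def2-SVP (with p functions on hydrogen), 7.2 eV.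

Energies are the last thing to ask for, and they need a convention. What follows is free energy (harmonic, 1 atm) at ωB97M-V/def2-TZVP on geometries from B3LYP-D3(BJ)/ma-def2-SVP (with p functions on hydrogen) in a conductor-like polarizable continuum model of acetonitrile wherever nothing else is named, with each barrier counted from the separated molecules; the geometries were optimised in that medium too. Which partner pays for reaching the saddle-point shape? The electronic distortion energy of partner B at B3LYP-D3(BJ)/ma-def2-SVP (with p functions on hydrogen) in a conductor-like polarizable continuum model of acetonitrile, 26.0 kcal/mol, is larger than that of partner A, 0.3 kcal/mol. Against that cost stands an electronic interaction energy of -16.1 kcal/mol between the two distorted partners at the transition state at B3LYP-D3(BJ)/ma-def2-SVP (with p functions on hydrogen) in a conductor-like polarizable continuum model of acetonitrile. The 0.3 kcal/mol of electronic energy to distort partner A, the 26.0 kcal/mol of electronic energy to distort partner B and the electronic interaction energy of -16.1 kcal/mol between them add up to the barrier of 10.2 kcal/mol in electronic energy above the separated molecules at B3LYP-D3(BJ)/ma-def2-SVP (with p functions on hydrogen) in a conductor-like polarizable continuum model of acetonitrile.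

Two questions remain, and both concern free energy. What separates the two sides of the step? The calculation has a 5.7 kcal/mol reaction energy in free energy (harmonic, 1 atm) between the separate, relaxed molecules of the two sides at ωB97M-V/def2-TZVP//B3LYP-D3(BJ)/ma-def2-SVP (with p functions on hydrogen) in a conductor-like polarizable continuum model of acetonitrile. And how high is the barrier? The answer in the calculation is a 30.7 kcal/mol barrier in free energy (harmonic, 1 atm) above the separated molecules at ωB97M-V/def2-TZVP//B3LYP-D3(BJ)/ma-def2-SVP (with p functions on hydrogen) in a conductor-like polarizable continuum model of acetonitrile. The blind forecast of 19.0 kcal/mol for the barrier in free energy (harmonic, 1 atm) above the separated molecules at ωB97M-V/def2-TZVP//B3LYP-D3(BJ)/ma-def2-SVP (with p functions on hydrogen) in a conductor-like polarizable continuum model of acetonitrile was 11.7 kcal/mol too low.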